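Both reactions start from the same nitrone, `[CH2:7]=[N+:1]([O-:6])C1CC1`, whose nitrogen N1 carries a cyclopropyl ring and whose carbon end C7 is an unsubstituted methylene. Its oxygen O6 is the other end of the three-atom unit. The partner in the methyl member is `C/C=C/C`, and the partner in the nitro member is `C/C=C/[N+](=O)[O-]`. The step as drawn for the methyl member is `C1CC1[N+:1](=[CH2:7])[O-:6].C/[CH:2]=[CH:9]/C>>C[C@@H:2]1[CH2:7][N:1](C2CC2)[O:6][C@H:9]1C`. Two bonds form, C7-C2 and O6-C9, and the product is a ring of five atoms with N1 between C7 and O6.

The one change sits on C2, an atom that gains a bond: a methyl group in one member, a nitro group in the other. C9 carries a methyl group in both members, and the nitrone stays the same.

The forecaster reasoned that the reactivity of this nitrone would depend chiefly on the energy of the empty orbital of the alkene. It reasoned that two methyl groups would raise the orbitals of the alkene and leave a poor acceptor. It expected the nitro group to lower the empty orbital strongly. The forecaster expected charge transfer toward the nitroalkene to stabilise the transition state. The forecaster concluded that the nitro member would have the clearly lower barrier. The forecaster judged the gap to be the margin typical of swapping an alkyl alkene for a strongly activated one.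

Energies are given in electronic energy at ωB97M-V/def2-TZVP//B3LYP-D3(BJ)/def2-SVP in the gas phase and a barrier is counted from the separated molecules, unless something else is named. On the order of the two members, the blind forecast that the nitro member would have the lower barrier holds: the barrier in electronic energy above the separated molecules at ωB97M-V/def2-TZVP//B3LYP-D3(BJ)/def2-SVP in the gas phase for the methyl member, 14.3 kcal/mol, is higher than that for the nitro member, 5.9 kcal/mol. The blind forecast of 6.0 kcal/mol for the gap by which the nitro member would lie below the other, both barriers taken in electronic energy above the separated molecules at ωB97M-V/def2-TZVP//B3LYP-D3(BJ)/def2-SVP in the gas phase, came out 2.4 kcal/mol too small. In the calculation, the barrier in electronic energy above the separated molecules at ωB97M-V/def2-TZVP//B3LYP-D3(BJ)/def2-SVP in the gas phase of the nitro member lies 8.4 kcal/mol below that of the methyl member.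

What do the two transition states look like? In each, the reacting atoms form a ring of five atoms, and the transition state of the nitro member is endo, with the nitro group as reference. By bond order is meant the Wiberg bond order in the IAO basis, at B3LYP-D3(BJ)/def2-SVP. The group that was changed stands on C2. The bond to ask about next is C7-C2. For this bond, the share of its change in bond order that C7-C2 has made at the transition state of the nitro member, 38%, is smaller than that at the transition state of the methyl member, 44%. The other new bond, O6-C9, closes at C9, the carbon with the same methyl group in both members. There, the share of its change in bond order that O6-C9 has made at the transition state of the methyl member, 35%, is smaller than that at the transition state of the nitro member, 46%. The next comparison takes both forming bonds at once. The two members are about the same in the mean share of their change in bond order that the two forming bonds have made and the synchronicity, all at the transition state.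

Where the step ends is the next question. For the products, the reaction energy in electronic energy between the separate, relaxed molecules of the two sides at ωB97M-V/def2-TZVP//B3LYP-D3(BJ)/def2-SVP in the gas phase for the methyl member, -36.3 kcal/mol, and that for the nitro member, -36.7 kcal/mol, are about the same. One further comparison stays with the barriers. The barrier in electronic energy above the separated molecules at B3LYP-D3(BJ)/def2-SVP in the gas phase for the methyl member, 9.0 kcal/mol, is higher than that for the nitro member, 1.1 kcal/mol.

Does the share of O6-C9 go along with the barrier in this pair?

In this pair the lower barrier in electronic energy above the separated molecules at ωB97M-V/def2-TZVP//B3LYP-D3(BJ)/def2-SVP in the gas phase goes with the larger share of its change in bond order that O6-C9 has made at the transition state.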